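In `C[N:5](C)/[C:3](N)=[N:6]\[CH:1](C)N>>C[N:5](C)[CH:1](C)N.N[C:3]#[N:6]` the carbon C3 carries a dimethylamino group through N5, an unsubstituted amino group and a double bond to N6, and N6 links it to C1, which carries a methyl group, an amino group and one hydrogen.

What changes in this step is this: a carbon-nitrogen bond forms, two carbon-nitrogen bonds break and a carbon-nitrogen double bond becomes a triple bond; the class of this step holds steps that start from one molecule, taken from a public data set and computed anew, that share one pattern of such changes with it. In the steps of one class the same bonds change and the same ones share an atom; the members have at most 9 non-hydrogen atoms.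

What is the reactant? It is one open-chain molecule, a guanidine with C3 as its central carbon. Its doubly bonded nitrogen N6 bears an aminoethyl group attached through C1, and its nitrogen N5 bears two methyl groups.

Which bonds change? C1-N5 forms, between the dimethylamino nitrogen and the carbon of the aminoethyl group. C1-N6 breaks, and this bond is the one that ties the aminoethyl group to the guanidine core. N5-C3 breaks as well, and this bond is the one that ties the dimethylamino group to that core. C3-N6 rises to a triple bond. At the saddle point the reacting atoms C1, N5, C3 and N6 form a ring of four atoms.

What comes out? Two molecules do. One is the diamine `C[N:5](C)[CH:1](C)N`, where C1 now bears N5 in the place of N6. The other is cyanamide, `N[C:3]#[N:6]`, where N6 is a terminal nitrogen bound to C3 alone.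

Gas phase, electronic energies, barriers from the minimum at the reactant end of the path; the geometries come from B3LYP-D3(BJ)/def2-SVP.

-1.4 kcal/mol: by so much this step's barrier moves from M06-2X/def2-TZVP, 76.8 kcal/mol, to ωB97M-V/def2-TZVP, 75.4 kcal/mol. For that change the class's median is -1.3 kcal/mol over 36 steps computed alike; eight of ten lie between -2.0 kcal/mol and -0.4 kcal/mol; this step lies inside that span. The rule to carry over to a next step of this class computed alike: barrier at M06-2X/def2-TZVP plus the class's median gives the barrier at ωB97M-V/def2-TZVP, within 0.9 kcal/mol for eight of ten or more of the steps counted. With nothing added this step's barriers at M06-2X/def2-TZVP and at ωB97M-V/def2-TZVP lie 1.4 kcal/mol apart; the class's median added gives a sum of 75.5 kcal/mol, 0.1 kcal/mol away: within the allowance. This step is one of the 36 steps counted.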